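`CC(=O)[C:6]1=[C:1](C)[N:9](C)[C:5](=[O:10])[C:7]1=[O:3]>>CC(=O)[C:6](/[C:1](C)=[N:9]/C)=[C:7]=[O:3].[C-:5]#[O+:10]`

`C[C:1]1=[C:6](C(F)(F)F)[C:7](=[O:3])[C:5](=[O:10])[N:9]1C>>C/[C:1]([C:6](C(F)(F)F)=[C:7]=[O:3])=[N:9]\C.[C-:5]#[O+:10]`

One class holds both reactions shown: taken from left to right as drawn, either one is a loss of carbon monoxide from a pyrrole-2,3-dione to an imidoylketene.

The acetyl member and the trifluoromethyl member share one five-membered ring on the left-hand side, built from C1, C6, C7, C5 and N9, with a double bond C6-C1 and carbonyl groups on the neighbouring ring atoms C5 and C7. Each left-hand side is one molecule. Each right-hand side is two molecules: an open-chain imidoylketene, and carbon monoxide made up of C5 and O10. Two bonds break, N9-C5 and C5-C7, and the ring is open. N9-C1 rises to a double bond. C7-C6 rises to a double bond, so C7 stands between two double bonds, one to C6 and one to O3. C6-C1 drops to a single bond. C5-O10, drawn as a double bond on the left-hand side, is drawn as a triple bond on the right-hand side. The one group that is changed is the group on C6: an acetyl group in the acetyl member, a trifluoromethyl group in the trifluoromethyl member. It sits on C6 on both sides, and so on an atom whose bonds change. On the left-hand side C6 is a ring atom next to C1 and C7; on the right-hand side it is the chain atom between C1 and C7.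

Only the kind of energy changes; level and medium stay B3LYP-D3(BJ)/def2-SVP and the gas phase; right-hand side less left-hand side, taken between the separate, relaxed molecules of the two sides: that is either member's reaction energy; lower means further towards the negative; at 1.0 kcal/mol or less apart, two reaction energies are too close to call; reactants and products keep the structures optimised at B3LYP-D3(BJ)/def2-SVP, where their harmonic frequencies are computed as well; the conditions behind a free energy are an ideal gas at 1 atm for each molecule, and 298.15 K; two product molecules have more free motion than the one reactant had, and only the free energy counts that gain of entropy.

For the reaction energy in electronic energy the calculation returns 45.1 kcal/mol for the acetyl member and 43.0 kcal/mol for the trifluoromethyl member; the two differ by 2.1 kcal/mol, with the trifluoromethyl member the lower.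

In free energy the reaction energy of the acetyl member is 28.1 kcal/mol and that of the trifluoromethyl member 27.4 kcal/mol: too close to call, the difference being 0.7 kcal/mol.

On paper, the trifluoromethyl member's reaction forwards and the acetyl member's backwards add up to an exchange, whose energy is the trifluoromethyl member's reaction energy less the acetyl member's.

The step from electronic energy to free energy changes the reaction energy of the acetyl member by -17.0 kcal/mol and that of the trifluoromethyl member by -15.6 kcal/mol; the difference between the two changes by 1.4 kcal/mol, from -2.1 kcal/mol to -0.7 kcal/mol.

The count for this class covers 252 pairs built from 158 reactions: by size, reaction energies shift by 16.5 kcal/mol in the median and differences change by 0.4 kcal/mol; eight in ten differences change by no more than 0.9 kcal/mol; ranking is possible in electronic energy for 196 pairs: in free energy the ranking comes out the same in 190, opposite in none, too close to call in 6; this pair is one of the pairs counted for the class.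

For a pair of the class that was not counted, estimate the difference in free energy by the one in electronic energy; eight times out of ten the two lie within 0.9 kcal/mol; of the 196 ranked pairs the ranking survives in 190; one reaction energy alone shifts by 16.5 kcal/mol in the median, at least double the 0.4 kcal/mol of a difference; agreement between the two settings is counted; the accuracy of the harmonic treatment is a separate matter.

This pair's own difference changes by 1.4 kcal/mol between the two settings, outside the rule's 0.9 kcal/mol; and a ranking is possible in electronic energy (the trifluoromethyl member lower) but not in free energy.

How often such an estimate holds was counted on some computed cases of the class; for further cases it may hold less often.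

With the geometries unchanged, a better level, ωB97M-V/def2-TZVP, gives electronic reaction energies of +34.0 kcal/mol for the acetyl member and +32.6 kcal/mol for the trifluoromethyl member.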